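Which groups sit on the reacting atoms, and which sit next to them? The step as drawn is `O=[N+]([O-])c1ccc(-c2ccc(-[c:6]3[o:1][c:2](=O)[s:9][n:7]3)o2)cc1>>O=[C:2]=[O:1].O=[N+]([O-])c1ccc(-c2ccc([C:6]#[N+:7][S-:9])o2)cc1`.

The step drawn here, read from left to right, is a loss of carbon dioxide from a 1,3,4-oxathiazol-2-one to a nitrile sulfide.

What is the reactant? It is one molecule built around a five-membered ring of C6, O1, C2, S9 and N7. C2 bears a carbonyl oxygen outside the ring and is flanked by O1 and S9, so this carbon has three heteroatoms on it. C6 stands between O1 and N7, and its one substituent is a furan ring, joined through the carbon next to the furan oxygen. The other carbon next to that oxygen carries a benzene ring, which has a nitro group para to the furan. S9 and N7 carry no substituent outside the ring.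

What stands on the product side? There are two molecules. One is carbon dioxide, made of C2, O1 and the carbonyl oxygen of C2. The other is the nitrile sulfide, an open chain of C6, N7 and S9 on the furan ring, with a formal positive charge on N7 and a formal negative charge on S9.

Which bonds are gone? C6-O1 breaks and S9-C2 breaks. These two cuts open the ring at two places and part O1 and C2 from C6, N7 and S9.

What is new on the product side? No pair of atoms unbonded in the reactant is joined in the products. C2-O1 rises to a double bond, and C6-N7, drawn double in the ring, is drawn triple in the nitrile sulfide.

One set of geometries, optimised at B3LYP-D3(BJ)/def2-SVP, serves both levels; all energies are electronic energies in the gas phase; each reaction energy is taken between the separate, relaxed molecules of the two sides. From B3LYP-D3(BJ)/def2-SVP to B3LYP-D3(BJ)/def2-TZVP this step's reaction energy goes from 13.3 kcal/mol to 11.1 kcal/mol: the reaction energy shifts by -2.2 kcal/mol. Within the class, over 261 counted steps, the median shift is -2.9 kcal/mol and eight of ten fall between -3.2 kcal/mol and -2.2 kcal/mol; this step is among those counted and lies at the upper end of that span. On a further step of the class, the class's rule gives that step's reaction energy at B3LYP-D3(BJ)/def2-TZVP as the one at B3LYP-D3(BJ)/def2-SVP less 2.9 kcal/mol, give or take 0.7 kcal/mol, that span's farthest reach from its median; what the margin covers is the shift's spread among the counted steps, not the error of either level. Applied to this step, the rule turns 13.3 kcal/mol into 10.4 kcal/mol (less 2.9 kcal/mol), against 11.1 kcal/mol at B3LYP-D3(BJ)/def2-TZVP, 0.7 kcal/mol away, inside the margin. With the geometries unchanged, a better level, ωB97M-V/def2-TZVP, gives this step a reaction energy of +22.4 kcal/mol.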